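A: In `O=C/[CH:5]=[CH:4]/COC/[CH:7]=[CH:9]/[CH:1]=[CH2:3]>>O=C[C@@H:5]1[CH2:3][CH:1]=[CH:9][C@H:7]2COC[C@H:4]21`, the aldehyde group sits on C5, and C5 is doubly bonded to C4.

B: What does C4 carry on its other side?

A: A methylene group, then the ether oxygen, then a second methylene group, and that one sits on C7. So three atoms link C4 to C7.

B: And what lies beyond C7?

A: The diene. C7 is doubly bonded to C9, C9 is singly bonded to C1, and C1 is doubly bonded to C3, a terminal methylene carbon. C7 bears the tether, and C9 and C1 carry one hydrogen each.

B: So a single chain holds the diene at one end and the double bond with the aldehyde group at the other. Which atoms meet?

A: The diene's two ends meet the two carbons of that double bond. C3-C5 forms. C7-C4 forms in the same step.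

B: What happens to the double bonds already drawn?

A: C1-C9 rises to a double bond. C3-C1 drops to a single bond, C9-C7 drops to a single bond, and C5-C4 drops to a single bond.

B: Count the rings of the product for me.

A: There are two. The six-membered carbocycle runs through C5, C3, C1, C9, C7 and C4, and it keeps one double bond, between C1 and C9. The five-membered ring runs through C7, a methylene group, the oxygen, the other methylene group and C4. The two rings share the bond between C4 and C7.

B: Where does the aldehyde group end up?

A: It stays on C5, outside both rings, and C4, C5 and C7 are drawn as stereocentres.

B: How high is the barrier to this ring closure?

A: Each number in a solvent rests on single points at the gas-phase geometries, in electronic energy at B3LYP-D3(BJ)/def2-SVP, and is set against the gas phase; the barrier is counted from the minimum at the reactant end of the path; up to 0.5 kcal/mol counts as about the same. The calculation finds a barrier of 16.5 kcal/mol in the gas phase.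

B: The conductor-like model lowers the barrier by 0.3 kcal/mol in acetonitrile and lowers it by 0.1 kcal/mol in toluene: both count as about the same as in the gas phase.

A: SMD leaves the barrier unchanged to the tenth of a kcal/mol in acetonitrile and leaves it unchanged to the tenth of a kcal/mol in toluene: both count as about the same as in the gas phase.

B: Which of the two continuum models is used, the conductor-like one or SMD, moves the barrier by no more than 0.5 kcal/mol for either solvent.

A: The charges are IAO charges. The labelled atoms are the carbons of the diene, C7, C9, C1 and C3, and the carbons of the double bond bearing the aldehyde group, C4 and C5; at them C3-C5 forms, C7-C4 forms, C1-C9 rises to a double bond, and C3-C1, C9-C7 and C5-C4 each drops to a single bond. The labelled atoms bear about as much charge, whatever its sign, at the transition state as at the reactant end of the path. In every 100 steps computed alike whose labelled atoms bear about as much charge, signs aside, at the transition state, acetonitrile in the conductor-like model lowers the barrier in 51, raises it in 16 and leaves it about the same in 33: this step belongs to the 33 with about the same barrier; in SMD acetonitrile leaves this step's barrier about the same.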